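Which groups sit on the reacting atoms? The reaction as drawn for the 2-chlorophenyl member is `Clc1ccccc1[N:6]=[N+:8]=[N-:2].CO/[CH:9]=[CH:3]/[N+](=O)[O-]>>CO[C@H:9]1[N:6](c2ccccc2Cl)[N:8]=[N:2][C@@H:3]1[N+](=O)[O-]`. The azide `[N-:2]=[N+:8]=[N:6]c1ccccc1Cl` carries its aryl ring on N6, and N2 is the terminal nitrogen. The alkene `CO/[CH:9]=[CH:3]/[N+](=O)[O-]` has a methoxy group on C9 and a nitro group on C3. N6-C9 and N2-C3 form, and the three azide nitrogens and the two alkene carbons close a ring of five atoms in the product.

What is changed? Only the place of one chlorine on the aryl ring. In the 2-chlorophenyl member the chlorine stands on the ring carbon next to the one bearing N6. In the 3-chlorophenyl member, with the azide `[N-:2]=[N+:8]=[N:6]c1cccc(Cl)c1`, one ring carbon lies between them. In both, the chlorine sits on the ring attached to N6, an atom that gains a bond, and not on a reacting atom itself.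

What should that do to the barrier? The forecaster reasoned that the barrier would depend mainly on the nucleophilicity of N6. It reasoned that electron withdrawal from the aryl ring would raise the barrier. The chlorine of the 3-chlorophenyl azide should act almost purely by induction and only weakly. The chlorine of the 2-chlorophenyl azide was expected to pull harder by induction and to stand in the way of C9 at the forming N6-C9 bond. The forecaster concluded that the 3-chlorophenyl member would have the lower barrier, and it guessed the size of the gap.

Throughout, unless something else is named, barriers are counted from the separated molecules and given in electronic energy, in the gas phase, at ωB97M-V/def2-TZVP//B3LYP-D3(BJ)/def2-SVP. On the order of the two members: the blind forecast that the 3-chlorophenyl member would have the lower barrier does not hold: the barrier in electronic energy above the separated molecules at ωB97M-V/def2-TZVP//B3LYP-D3(BJ)/def2-SVP in the gas phase for the 2-chlorophenyl member, 17.5 kcal/mol, is lower than that for the 3-chlorophenyl member, 19.7 kcal/mol. The size of the gap comes next: the blind forecast of 1.3 kcal/mol for the gap by which the 3-chlorophenyl member would lie below the other, both barriers taken in electronic energy above the separated molecules at ωB97M-V/def2-TZVP//B3LYP-D3(BJ)/def2-SVP in the gas phase, came out 3.5 kcal/mol too large. Computed directly, the barrier in electronic energy above the separated molecules at ωB97M-V/def2-TZVP//B3LYP-D3(BJ)/def2-SVP in the gas phase of the 2-chlorophenyl member lies 2.2 kcal/mol below that of the 3-chlorophenyl member.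

What do the transition states look like? The aryl ring stands on N6. The next bond to ask about is N6-C9. N6-C9 at the transition state of the 3-chlorophenyl member, 2.09 Å, is longer than that bond at the transition state of the 2-chlorophenyl member, 2.05 Å. The other forming bond is N2-C3, at the terminal nitrogen. Within the 2-chlorophenyl member, N2-C3 at the transition state of the 2-chlorophenyl member, 2.09 Å, is longer than N6-C9, 2.05 Å. Within the 3-chlorophenyl member, N6-C9 at the transition state of the 3-chlorophenyl member, 2.09 Å, and N2-C3, 2.11 Å, are about the same.

How far have the bonds come? Here the bond orders are of Wiberg's kind, in the IAO basis, at B3LYP-D3(BJ)/def2-SVP. The two members are about the same in the N2-C3 distance, the mean share of their change in bond order that the two forming bonds have made and the synchronicity, all at the transition state. On the position along the path, the transition state is early in both members.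

Where does the step end? The reaction energy in electronic energy between the separate, relaxed molecules of the two sides at ωB97M-V/def2-TZVP//B3LYP-D3(BJ)/def2-SVP in the gas phase for the 3-chlorophenyl member, -25.9 kcal/mol, is higher than that for the 2-chlorophenyl member, -27.3 kcal/mol.

How far does the picture of the two barriers hang on the method? The barrier in electronic energy above the separated molecules at B3LYP-D3(BJ)/def2-SVP in the gas phase for the 3-chlorophenyl member, 14.1 kcal/mol, and that for the 2-chlorophenyl member, 13.2 kcal/mol, are about the same.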